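The forecaster's first thought on seeing `Cl[C:8]#[N+:3][O-:6].CC(C)(C)[C:7]#[CH:9]>>CC(C)(C)[c:7]1[o:6][n:3][c:8](Cl)[cH:9]1` was that the chain C8, N3, O6 would act as a linear dipole with two reactive ends. The step drawn here, read from left to right, is a 1,3-dipolar cycloaddition of a nitrile oxide to an alkyne. Partner A is `[O-:6][N+:3]#[C:8]Cl`, which bears N3, O6 and C8, and partner B is `[CH:9]#[C:7]C(C)(C)C`, which bears C7 and C9.

Read the drawing atom by atom. C8 carries the chlorine, and N3 stands between C8 and O6. In partner B, C7 carries the tert-butyl group and C9 carries a single hydrogen. Two bonds form in this step, C8-C9 and O6-C7. The product is a ring of five atoms, and C8 keeps its chlorine and C7 keeps its tert-butyl group.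

The forecaster reasoned that partner A would be a willing reaction partner. It reasoned that partner B would not need much distortion to react. It also thought that the chlorine on C8 would help slightly by induction. The forecaster inferred a barrier a little below that of unactivated partners, counted from the preassociated complex.

The forecaster then turned to the distances. It expected C8-C9 to be the shorter contact at the transition state. It reasoned that O6-C7 would trail because a carbon-oxygen contact should be longer and weaker and because the tert-butyl group should shield C7. The forecaster expected a strongly exothermic step as the ring forms. It concluded that the transition state should be early, with both forming bonds still long and the alkyne only slightly bent.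

Now the calculation. Unless something else is named, barriers are counted from the complex of the two partners and given in electronic energy, in the gas phase, at ωB97M-V/def2-TZVP//B3LYP-D3(BJ)/def2-SVP.

The frontier orbitals come first. Partner A has the HOMO of partner A at -7.2 eV at B3LYP-D3(BJ)/def2-SVP and the LUMO of partner A at -0.6 eV at B3LYP-D3(BJ)/def2-SVP. Partner B has the HOMO of partner B at -7.3 eV at B3LYP-D3(BJ)/def2-SVP and the LUMO of partner B at 1.3 eV at B3LYP-D3(BJ)/def2-SVP. Pairing these across the two molecules, the gap from the HOMO of partner A to the LUMO of partner B at B3LYP-D3(BJ)/def2-SVP, 8.5 eV, is larger than the gap from the HOMO of partner B to the LUMO of partner A at B3LYP-D3(BJ)/def2-SVP, 6.7 eV.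

Reaching the saddle point means bending both molecules out of their resting shapes, and that bending has a price. The electronic distortion energy of partner A at B3LYP-D3(BJ)/def2-SVP in the gas phase, 11.6 kcal/mol, is larger than that of partner B, 4.4 kcal/mol. Paying back against that price stands an electronic interaction energy of -11.5 kcal/mol between the two distorted partners at the transition state at B3LYP-D3(BJ)/def2-SVP in the gas phase.

Next comes the height of the step itself. Keeping the structures of the saddle point and of the minima on both sides as B3LYP-D3(BJ)/def2-SVP gave them, the barrier in electronic energy above the complex of the two partners in the gas phase is 10.6 kcal/mol at B3LYP-D3(BJ)/def2-SVP, 15.4 kcal/mol at M06-2X/def2-TZVP, 13.3 kcal/mol at ωB97X-D/6-311+G(d,p), 14.1 kcal/mol at ωB97X-D/def2-SVP and 13.5 kcal/mol at ωB97M-V/def2-TZVP. The blind forecast of 12.0 kcal/mol for the barrier in electronic energy above the complex of the two partners at ωB97M-V/def2-TZVP//B3LYP-D3(BJ)/def2-SVP in the gas phase turned out 1.5 kcal/mol too low, which counts as a hit.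

Solvent is the next question. The barrier, counted from the separated molecules, rises by 1.3 kcal/mol on the way from the gas phase into the SMD (solvation model based on density) continuum model of toluene, at B3LYP-D3(BJ)/def2-SVP, in electronic energy. For the polar medium, the barrier, counted from the separated molecules, rises by 1.8 kcal/mol on the way from the gas phase into the SMD (solvation model based on density) continuum model of acetonitrile, at B3LYP-D3(BJ)/def2-SVP, in electronic energy.

Taking the step from end to end, the calculation arrives at a reaction energy that comes to -93.7 kcal/mol between the minima at the two ends of the path, in electronic energy at ωB97M-V/def2-TZVP//B3LYP-D3(BJ)/def2-SVP in the gas phase.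

Back to the saddle point and its two new contacts. The optimised structure has a C8-C9 distance of 2.24 Å at the transition state. The forecast of 2.20 Å for C8-C9 turned out 0.04 Å too short, which counts as a hit. On the oxygen side it has an O6-C7 distance of 2.61 Å. The forecast of 2.50 Å for O6-C7 turned out 0.11 Å too short, which counts as a hit. The finished ring has a C8-C9 distance of 1.43 Å at the product end of the path and an O6-C7 distance of 1.35 Å.

For the bonding itself, bond orders are Wiberg bond orders in the IAO basis and charges are IAO charges, at B3LYP-D3(BJ)/def2-SVP. The saddle point carries a bond order of 0.23 for C8-C9 at the transition state and a bond order of 0.14 for O6-C7. Among the bonds already present in the partners, the same structure has a bond order of 1.42 for N3-O6, a bond order of 2.09 for C8-N3 and a bond order of 2.65 for C9-C7. Measured against the whole path, C8-C9 stands at 19% of its change in bond order, and O6-C7 stands at 12% of its change in bond order. On average the two forming bonds stand at 15% of their change in bond order. The blind forecast that the transition state would be early holds: the saddle point is early.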